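Nothing in a drawing needs trusting except the bonds it shows, so start there. `Br[C:2]#[N+:4][O-:6]` has bromine on C2, C2 joined by a triple bond to N4, and O6 on N4; N4 carries the formal positive charge and O6 the formal negative one. `CC(=O)O[C:5]1=[CH:1]CCCC1` is a six-membered ring with a double bond between C5 and C1. C5 carries the acetoxy group through the ester oxygen, and C1 carries one hydrogen and a ring methylene.

The two ends of the chain, C2 and O6, have to find the two ends of that double bond, and two pairings are possible. One pairing runs `Br[C:2]#[N+:4][O-:6].CC(=O)O[C:5]1=[CH:1]CCCC1>>CC(=O)O[C@:5]12CCCC[C@H:1]1[C:2](Br)=[N:4][O:6]2`, and C2-C1 and O6-C5 form: this is the acetoxy-bearing carbon at oxygen path. The other runs `Br[C:2]#[N+:4][O-:6].CC(=O)O[C:5]1=[CH:1]CCCC1>>CC(=O)O[C@@:5]12CCCC[C@@H:1]1[O:6][N:4]=[C:2]2Br`, and C2-C5 and O6-C1 form: this is the acetoxy-bearing carbon at carbon path. In each product C1-C5 drops to a single bond, and C2-N4, drawn triple in the reactant, is drawn double. Each product holds a new five-membered ring of C2, N4, O6, C1 and C5. As drawn, the products differ in which of C5 and C1 carries O6 and which carries C2.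

Three things have to be known. How far have the new bonds come at each transition state? How high is each barrier from the shared starting point? And in what do the two transition states differ?

Take the bonds, and with them the meaning of the quantities used. The bond orders are of Wiberg's kind, in the IAO basis and the charges are IAO charges, at B3LYP-D3(BJ)/def2-SVP. In each transition state the reacting atoms form a ring of five atoms. With C2-C1 and O6-C5 as the new bonds, on average the two forming bonds stand at 22% of their change in bond order at the transition state of the acetoxy-bearing carbon at oxygen path. With C2-C5 and O6-C1 as the new bonds, on average the two forming bonds stand at 25% of their change in bond order at the transition state of the acetoxy-bearing carbon at carbon path. Where do these saddle points lie along the path? The transition state is early in both paths.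

Now the heights, and first the convention they are counted by. Energies are given in electronic energy at ωB97M-V/def2-TZVP//B3LYP-D3(BJ)/def2-SVP in the gas phase and a barrier is counted from the separated molecules, unless something else is named. How high is each barrier? From the acetoxy-bearing carbon at carbon path to the acetoxy-bearing carbon at oxygen path the barrier in electronic energy above the separated molecules at ωB97M-V/def2-TZVP//B3LYP-D3(BJ)/def2-SVP in the gas phase goes down by 2.5 kcal/mol, from 13.8 kcal/mol to 11.3 kcal/mol. The verdict of the calculation on the pair is plain: the acetoxy-bearing carbon at oxygen path is favoured over the acetoxy-bearing carbon at carbon path, of the paths computed.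

What sets the two transition states apart? Start with the progress of the bonds: the mean share of their change in bond order that the two forming bonds have made at the transition state of the acetoxy-bearing carbon at carbon path, 25%, and that at the transition state of the acetoxy-bearing carbon at oxygen path, 22%, are about the same. How evenly do the two new bonds of each path stand? The synchronicity at the transition state of the acetoxy-bearing carbon at carbon path, 0.90, is larger than that at the transition state of the acetoxy-bearing carbon at oxygen path, 0.75. And the charge on the oxygen that is being bound? The charge on O6 at the transition state of the acetoxy-bearing carbon at oxygen path, -0.35 e, is more negative than that at the transition state of the acetoxy-bearing carbon at carbon path, -0.32 e. What of the carbons that receive the new bonds? The pairing of O6 with C5 shows C5 with a charge of 0.22 e at the transition state of the acetoxy-bearing carbon at oxygen path, beside C1 with a charge of -0.19 e. The pairing of O6 with C1 shows C1 with a charge of -0.10 e at the transition state of the acetoxy-bearing carbon at carbon path, beside C5 with a charge of 0.17 e.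

What of the two products? The reaction energy in electronic energy between the separate, relaxed molecules of the two sides at ωB97M-V/def2-TZVP//B3LYP-D3(BJ)/def2-SVP in the gas phase on the acetoxy-bearing carbon at carbon path, -57.2 kcal/mol, is higher than that on the acetoxy-bearing carbon at oxygen path, -62.6 kcal/mol. The remaining question concerns the method used for the geometries. The barrier in electronic energy above the separated molecules at B3LYP-D3(BJ)/def2-SVP in the gas phase on the acetoxy-bearing carbon at carbon path, 9.2 kcal/mol, is higher than that on the acetoxy-bearing carbon at oxygen path, 5.5 kcal/mol.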